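`[N:5]1([CH2:3]c2n[nH]nn2)[CH2:4][CH2:1][N:8]([CH2:6][CH2:2]1)[C@H:7](COCc1cc(cc(C(F)(F)F)c1)C(F)(F)F)c1ccccc1`

This molecule has a piperazine ring at its centre. N5 carries C3, a methylene joined to a tetrazole ring, and N8 carries C7, which bears a phenyl ring and a chain that runs through an ether oxygen to a benzene ring with trifluoromethyl groups.

`[N:5]1([CH2:3]c2n[nH]nn2)[CH2:4][CH2:1][N:8]([CH2:6][CH2:2]1)[C@H:7](COCc1cc(cc(C(F)(F)F)c1)C(F)(F)F)c1ccccc1`

You asked what this motion costs. The moving part is the piperazine ring itself, C1-C4-N5-C2-C6-N8, which closes from N8 back to C1. What happens here is a piperazine ring moving out of its chair. A chair stands at the start and a twist-boat at the end. The neural network potential OrbMol v2 gave energies and coordinates. In the chair, C3 on N5 is axial and C7 on N8 is equatorial. The path starts from this chair, which need not be the lower one.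

The forecaster reasoned that leaving the chair cost mainly torsional strain around the carbon–nitrogen bonds and around C1-C4 and C2-C6, with easily pivoting nitrogens making the profile a little softer than that of cyclohexane. The starting chair was judged not to be the best one, as the axial C3 on N5 already suffered gauche contacts with axial hydrogens on C1 and C6. That strain raised the reference, and the twist form could relieve it by moving the arm to an isoclinal position, so both the gap and the barrier were thought to shrink slightly. The tetrazole hydrogen was seen on the far central nitrogen, pointing away from the ring, where it could not bond to N5 or N8 and gave no special bias. The bulky group on C7 was taken to stay roughly equatorial-like on N8, adding only a small penalty that nitrogen flattening helped to absorb. Dispersion between the arms was thought largely to cancel.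

Now the calculation. The zero is the starting minimum, with gas-phase electronic energy. The path crosses a barrier of 11.8 kcal/mol. One starting conformer lies behind the barrier. The guess of 9.5 kcal/mol for the barrier proved 2.3 kcal/mol too low. The step ends 5.4 kcal/mol above its start. For end minus start the guess stood at 4.6 kcal/mol, 0.8 kcal/mol too low. The end minimum sits behind a return barrier of 6.4 kcal/mol.

Now read the ring along the path. In the chair the sum of the three bond angles at N8 is about 330°, at the transition state 350°, in the twist-boat about 335°. The total of the bond angles around N5 is about 335° in the chair, 335° at the saddle and about 335° in the twist-boat. The total pucker of the ring reads 0.57 Å in the transition structure, against 0.56 Å in the chair and 0.76 Å in the twist-boat. The potential imitates ωB97M-V with def2-TZVPD. That completes the answer for this path. Other ways out of this chair, and the other chair, were not computed.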